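Read the bonds off the drawing, class: `CC(=O)/[CH:2]=[N+:5](/C)[O-:7].CN(C)[CH:4]=[CH2:9]>>CC(=O)[C@@H:2]1[N:5](C)[O:7][CH2:9][C@@H:4]1N(C)C`. C2-C4 forms and O7-C9 forms. C2-N5 drops to a single bond, and C4-C9 drops to a single bond. What closes? A ring of five atoms: C2, N5, O7, C9 and C4. On the left, N5 carries a formal positive charge and O7 a formal negative one; on the right, both are neutral. The carbonyl group stays on C2, and the dimethylamino group stays on C4. The step drawn here, read from left to right, is a 1,3-dipolar cycloaddition of a nitrone to an alkene. The saddle point we are discussing is the exo one, with the acetyl carbonyl group s-trans to the reacting C2-N5 double bond.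

So how high is the barrier? You can quote one saddle point as several numbers, all correct. Which kind of energy do you mean, and where does your count begin? We need a convention: unless something else is named, barriers are counted from the separated molecules and given in electronic energy, in the gas phase, at ωB97M-V/def2-TZVP//B3LYP-D3(BJ)/def2-SVP. Your starting figure is a 21.7 kcal/mol barrier above the separated molecules, in electronic energy at ωB97M-V/def2-TZVP//B3LYP-D3(BJ)/def2-SVP in the gas phase.

Now walk through the kinds of energy. Next comes a 22.7 kcal/mol barrier above the separated molecules, in electronic energy with zero-point energy at ωB97M-V/def2-TZVP//B3LYP-D3(BJ)/def2-SVP in the gas phase. The enthalpy entry is a 22.2 kcal/mol barrier above the separated molecules, in enthalpy at ωB97M-V/def2-TZVP//B3LYP-D3(BJ)/def2-SVP in the gas phase. And the free energy? The harmonic treatment arrives at a 35.5 kcal/mol barrier above the separated molecules, in free energy (harmonic, 1 atm) at ωB97M-V/def2-TZVP//B3LYP-D3(BJ)/def2-SVP in the gas phase. Take the low modes after Grimme and you reach a 36.2 kcal/mol barrier above the separated molecules, in free energy (low modes after Grimme, 1 atm) at ωB97M-V/def2-TZVP//B3LYP-D3(BJ)/def2-SVP in the gas phase.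

What remains is the standard state. For a free energy of dissolved molecules, the standard state is the reference concentration at which every species is counted. On the molar standard state, the harmonic treatment arrives at a 33.7 kcal/mol barrier above the separated molecules, in free energy (harmonic, 1 M) at ωB97M-V/def2-TZVP//B3LYP-D3(BJ)/def2-SVP in the gas phase. The Grimme treatment of the low modes, on that same standard state, brings a 34.3 kcal/mol barrier above the separated molecules, in free energy (low modes after Grimme, 1 M) at ωB97M-V/def2-TZVP//B3LYP-D3(BJ)/def2-SVP in the gas phase.

Where else can you start counting? Up to now the zero has been the separated molecules, but the two partners also form a complex, and that gives you a second zero. From there, you have a 27.4 kcal/mol barrier above the complex of the two partners, in electronic energy at ωB97M-V/def2-TZVP//B3LYP-D3(BJ)/def2-SVP in the gas phase. The free-energy entry with low modes after Grimme is a 28.9 kcal/mol barrier above the complex of the two partners, in free energy (low modes after Grimme, 1 atm) at ωB97M-V/def2-TZVP//B3LYP-D3(BJ)/def2-SVP in the gas phase. How far apart do the two zeros lie? Counted from the complex of the two partners the barrier in electronic energy at B3LYP-D3(BJ)/def2-SVP in the gas phase is 8.3 kcal/mol higher than counted from the separated molecules. The depth of the complex is no sharp number here: in a double-zeta basis close partners borrow each other's basis functions, and that lowers both the complex and the transition state by a few kcal/mol against the separated molecules.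

And where does the step lead? The step shows a reaction energy that comes to -8.5 kcal/mol between the minima at the two ends of the path, in electronic energy at B3LYP-D3(BJ)/def2-SVP in the gas phase. It also has a reaction energy that comes to -17.0 kcal/mol between the minima at the two ends of the path, in electronic energy at ωB97M-V/def2-TZVP//B3LYP-D3(BJ)/def2-SVP in the gas phase.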